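In `C/[C:3](O)=[C:5](/O)[C:1](N)=[O:4]>>C[C:3]1(O)[O:4][C:1](N)=[C:5]1O`, one bond has to be made, C3-O4, and three others change order, C5-C3, C5-C1 and C1-O4. A class here gathers steps in which the same bonds change; in this step a carbon-oxygen bond forms, a carbon-carbon single bond becomes a double bond, a carbon-carbon double bond becomes a single bond and a carbon-oxygen double bond becomes a single bond; its fellow members are steps that start from one molecule, from a public data set, recomputed here. Of a structure only the changing bonds, and which of them have an atom in common, decide on membership; 9 non-hydrogen atoms is the largest member's size. The reactant is an enediol carrying a primary amide. C3 bears a methyl group and a hydroxyl group, and C5 bears a hydroxyl group and the amide carbon C1. On C1 sit an amino group and the carbonyl oxygen O4. Across the carbon-carbon double bond, the methyl group on C3 stands trans to the hydroxyl group on C5. The four atoms O4, C1, C5 and C3 form an unbroken chain of double, single and double bonds, and the two ends of that chain are the atoms that have to meet. One molecule goes in, one comes out, and the two are isomers. C3-O4 forms between the carbonyl oxygen and the methyl-bearing carbon. C5-C3 drops to a single bond, C5-C1 rises to a double bond, and C1-O4 drops to a single bond. What is new in the product is a four-membered ring with one oxygen in it. C3 is now a saturated carbon with its methyl and hydroxyl groups on it, O4 is a ring oxygen between two carbons, and the ring's double bond joins the amino-bearing C1 to the hydroxyl-bearing C5. Electronic energies in the gas phase, barriers from the minimum at the reactant end of the path; both levels on geometries from B3LYP-D3(BJ)/def2-SVP. From M06-2X/def2-TZVP to ωB97M-V/def2-TZVP this step's barrier goes from 57.3 kcal/mol to 54.3 kcal/mol: by -3.0 kcal/mol. That move has a median of -2.5 kcal/mol in its class (123 steps computed alike) and runs from -3.0 kcal/mol to -2.0 kcal/mol in eight of ten: this step lies at the lower edge of that span. In eight of ten or more of these steps the class's median, added to the barrier at M06-2X/def2-TZVP, gave the barrier at ωB97M-V/def2-TZVP to within 0.5 kcal/mol: on a next step of the class computed alike allow for that much. Taken as it is, this step's barrier at M06-2X/def2-TZVP misses the one at ωB97M-V/def2-TZVP by 3.0 kcal/mol; adding the median gives 54.8 kcal/mol and leaves 0.5 kcal/mol: within the allowance. This step is one of the 123 steps counted.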